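Which bonds change in the step `C[CH:8]=[C:5]=O.C1C[CH:9]=[CH:4]1>>C[C@H:8]1[C:5](=O)[C@H:4]2CC[C@@H:9]12`, how high is its barrier, and what does its class allow for on a next step? Two bonds have to be made, C8-C9 and C5-C4, and none broken; C8-C5 drops to a single bond, and C4-C9 drops to a single bond. As drawn, from left to right, this step is a [2+2] cycloaddition of a ketene with an alkene to a cyclobutanone. The ketene is methylketene: C8 bears a methyl group and one hydrogen, and C5 bears the carbonyl oxygen. The alkene is cyclobutene, a four-membered ring whose double bond is C4-C9; C4 and C9 each bear one hydrogen, and the other two ring atoms are methylene groups. The new ring in the product is a cyclobutanone of C8, C5, C4 and C9, sharing C4-C9 with the old ring, and C8, C4 and C9 are stereocentres as drawn. Both barriers are electronic energies in the gas phase, counted from the separated molecules, on geometries from B3LYP-D3(BJ)/def2-SVP. At M06-2X/def2-TZVP this step's barrier is 34.9 kcal/mol, at ωB97M-V/def2-TZVP 34.8 kcal/mol: a move by -0.1 kcal/mol. Over 76 steps of the class, computed alike, that change has a median of 0.0 kcal/mol; its middle eight tenths run from -0.5 kcal/mol to +0.5 kcal/mol: this step lies inside that span. A small median move, 0.0 kcal/mol: the allowance is what to mind; for a next step of this class computed alike, add the class's median to its barrier at M06-2X/def2-TZVP and allow 0.5 kcal/mol either way for the barrier at ωB97M-V/def2-TZVP: eight of ten or more of the counted steps lay inside. This step's own two misses: 0.1 kcal/mol with nothing added, 0.1 kcal/mol with the median added (34.9 kcal/mol against 34.8 kcal/mol); the second is within the allowance. This step belongs to the 76 steps counted.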